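`C/[CH:1]=[C:6](/O)[CH:8]=O`

The ring in which the bonds change has four atoms, C1, C6, C8 and H8, and it belongs to the saddle point of this step: `C/[CH:1]=[C:6](/O)[CH:8]=O>>C[CH2:1][C:6](O)=[C:8]=O`.

Reading the left side as a chemist at a drawing board, I see a small molecule with a lot on three carbons. C1 carries the methyl group and is double-bonded to C6. C6 carries the hydroxyl group. C8 is the aldehyde carbon, and H8 is the aldehyde hydrogen. C1 and C8 are both attached to C6, so H8 has to cross from one neighbour of C6 to the other.

The right side shows what must change. The C8-H8 bond breaks and the C1-H8 bond forms. C6-C1 drops to a single bond and C6-C8 rises to a double bond. C8 ends up doubly bonded to both C6 and its oxygen, which makes the product a ketene. The methyl group, the hydroxyl group and the oxygen on C8 keep their places.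

The saddle point and the minima on both sides were optimised at B3LYP-D3(BJ)/def2-SVP, and every other level here is a single point on those three geometries. For me a barrier is a number with a level attached. What does it cost to carry H8 across? How far does that figure differ when the same structures go to other levels?

Unless something else is named, an energy here is an electronic energy at B3LYP-D3(BJ)/def2-SVP in the gas phase, and a barrier is counted from the minimum at the reactant end of the path.

Start with the dispersion term alone: at B3LYP-D3(BJ)/def2-SVP, in electronic energy, the D3(BJ) dispersion term moves the barrier, counted from the minimum at the reactant end of the path, by 0.1 kcal/mol, which counts as about the same. Next, another functional and another basis set at once: going from B3LYP-D3(BJ)/def2-SVP to M06-2X/def2-TZVP//B3LYP-D3(BJ)/def2-SVP, in electronic energy in the gas phase, raises the barrier, counted from the minimum at the reactant end of the path, by 3.7 kcal/mol. One more functional on that same basis set completes the set: going from B3LYP-D3(BJ)/def2-SVP to ωB97M-V/def2-TZVP//B3LYP-D3(BJ)/def2-SVP, in electronic energy in the gas phase, raises the barrier, counted from the minimum at the reactant end of the path, by 2.1 kcal/mol.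

So what is the figure for the crossing of H8 at each level, taken in that same order? As computed, with the saddle point and the minima on both sides kept as optimised at B3LYP-D3(BJ)/def2-SVP, the barrier in electronic energy above the minimum at the reactant end of the path in the gas phase comes to 74.4 kcal/mol at B3LYP-D3(BJ)/def2-SVP, 74.3 kcal/mol at B3LYP/def2-SVP, 78.1 kcal/mol at M06-2X/def2-TZVP and 76.5 kcal/mol at ωB97M-V/def2-TZVP.

The two ends of the path carry a number of their own. The calculation sets the step at a reaction energy of 17.9 kcal/mol in electronic energy between the minima at the two ends of the path at B3LYP-D3(BJ)/def2-SVP in the gas phase. Beside it stands a reaction energy of 17.6 kcal/mol in electronic energy between the minima at the two ends of the path at B3LYP/def2-SVP//B3LYP-D3(BJ)/def2-SVP in the gas phase. Next comes a reaction energy of 15.9 kcal/mol in electronic energy between the minima at the two ends of the path at M06-2X/def2-TZVP//B3LYP-D3(BJ)/def2-SVP in the gas phase. The fourth figure is a reaction energy of 15.8 kcal/mol in electronic energy between the minima at the two ends of the path at ωB97M-V/def2-TZVP//B3LYP-D3(BJ)/def2-SVP in the gas phase.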